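`O=[C:9]1[CH2:8][C@H:2](c2ccncc2)[O:1]1>>O=[C:9]=[O:1].c1cc([CH:2]=[CH2:8])ccn1`

`N#CC[C@H:2]1[CH2:8][C:9](=O)[O:1]1>>N#CC[CH:2]=[CH2:8].O=[C:9]=[O:1]`

As drawn, from left to right, either reaction is a loss of carbon dioxide from a beta-lactone ([2+2] cycloreversion to an alkene).

The ring is the same in the 4-pyridyl member and the cyanomethyl member: each starts from a four-membered cyclic ester. Its atoms run O1, C2, C8, C9 and back to O1. C9 is the carbonyl carbon and holds a second oxygen outside the ring, C8 is a plain methylene, and C2 carries one hydrogen and the substituent. Two ring bonds break, C8-C9 and C2-O1, and the ring comes apart into two molecules. The other two ring bonds stay: C8-C2 rises to a double bond, and O1-C9 rises to a double bond. One product of each member is carbon dioxide, made up of C9, O1 and the carbonyl oxygen. The one group that differs sits directly on C2, a reacting atom that loses its bond to O1. In the 4-pyridyl member, C2 is bonded to a pyridine ring, at the carbon across from the ring nitrogen. In the cyanomethyl member, C2 is bonded to a methylene carbon that carries the cyano group. Each group stays on C2 in the second product, an alkene built on C2 and C8.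

The energies at both levels rest on the geometries optimised at B3LYP-D3(BJ)/def2-SVP; at 1.0 kcal/mol or less a gap counts as too close to call; electronic energy and the gas phase hold for every barrier here; a barrier means, for both members, the height above the reactant at its lowest located minimum.

The 4-pyridyl member comes to a barrier of 35.2 kcal/mol at B3LYP-D3(BJ)/def2-SVP, the cyanomethyl member to one of 40.7 kcal/mol, a gap of 5.5 kcal/mol with the 4-pyridyl member as the lower.

At B3LYP-D3(BJ)/def2-TZVP the calculation gives 31.7 kcal/mol for the 4-pyridyl member and 37.8 kcal/mol for the cyanomethyl member; between the two lies a gap of 6.1 kcal/mol, the 4-pyridyl member being the lower.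

The barriers move by -3.5 kcal/mol for the 4-pyridyl member and by -2.9 kcal/mol for the cyanomethyl member between B3LYP-D3(BJ)/def2-SVP and B3LYP-D3(BJ)/def2-TZVP; the gap, the cyanomethyl member's barrier less the 4-pyridyl member's, goes from +5.5 kcal/mol to +6.1 kcal/mol: a move of 0.6 kcal/mol.

Across 196 counted pairs of 106 reactions in this class, the median size of a barrier's move is 3.4 kcal/mol, that of a gap's move 0.5 kcal/mol; 1.0 kcal/mol or less holds for eight of ten gaps; the order that is called at B3LYP-D3(BJ)/def2-SVP, in 151 pairs, stands at B3LYP-D3(BJ)/def2-TZVP in 140, is turned round in none and is too close to call in 11; this pair is among those counted.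

When a further pair of the class is taken up, carry the gap over from B3LYP-D3(BJ)/def2-SVP to B3LYP-D3(BJ)/def2-TZVP unchanged and allow 1.0 kcal/mol, which covers eight cases of ten; a barrier by itself moves by 3.4 kcal/mol in the median, at least twice as far as a gap (0.5 kcal/mol); what is counted is how the change of level carries through a pair, not the error of either level.

This pair's own move of the gap, 0.6 kcal/mol, lies within the 1.0 kcal/mol of eight in ten; the 4-pyridyl member has the lower barrier at B3LYP-D3(BJ)/def2-SVP and at B3LYP-D3(BJ)/def2-TZVP alike: the order holds.

How often such an estimate holds was counted on some computed cases of the class; for further cases it may hold less often.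

With the geometries unchanged, a better level, ωB97M-V/def2-TZVP, gives barriers of 42.0 kcal/mol for the 4-pyridyl member and 45.1 kcal/mol for the cyanomethyl member.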